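In the reaction `N#CCC[S:1][O:7][CH2:3][C:5]#[CH:9]>>N#CCC[S@:1]([CH:9]=[C:5]=[CH2:3])=[O:7]`, the sulfur atom S1 of the reactant carries a cyanoethyl group and the oxygen atom O7, and two methylene groups separate S1 from the cyano group. O7 is joined to the methylene carbon C3, and C3 is joined to C5, the inner carbon of a terminal alkyne. C9 is the end carbon of that alkyne and bears one hydrogen. C9-S1 forms and C3-O7 breaks in the same step, and at the transition state S1, O7, C3, C5 and C9 form a ring of five atoms. C9-C5 drops from a triple to a double bond, C5-C3 rises to a double bond, and O7-S1 rises to a double bond. In the product O7 is bound to S1 alone, S1 bears C9 as a new neighbour, and C3 is a methylene end of two adjacent double bonds.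

The numbers of 38 reactions of our own computing, each, as drawn, a [2,3]-sigmatropic rearrangement of a propargylic sulfenate to an allenyl sulfoxide, stand together on a card (a summary in numbers, counted over reactions of one class) of this reaction's class; all of them start from a prop-2-ynyl sulfenate whose sulfur stands on a CH2 group. Energies are electronic energies at ωB97M-V/def2-TZVP//B3LYP-D3(BJ)/def2-SVP in the gas phase; a barrier counts from the minimum at the reactant end of the path. Half of the card's barriers lie under 23.1 kcal/mol, half over it; the middle eight tenths reach from 22.3 kcal/mol to 24.0 kcal/mol. For a member left out, the estimate by the others' median lies 0.5 kcal/mol from its calculated barrier on the mean; it comes within two kcal/mol for 100% of the members. Estimated from the other members alone, this reaction's barrier is 23.1 kcal/mol. This reaction's barrier from the calculation itself is 23.9 kcal/mol. That lies at the upper edge of the span of the card's middle eight tenths, within 0.1 kcal/mol of that end. The estimate came out 0.8 kcal/mol too low, a miss larger than the card's mean error of 0.5 kcal/mol. At the saddle point, C9-S1 measures 2.27 Å to 2.37 Å in eight of ten of the card's reactions, 2.31 Å by the card's estimate and 2.35 Å in the calculation; C3-O7 measures 1.83 Å to 1.94 Å in eight of ten of the card's reactions, 1.87 Å by the card's estimate and 1.87 Å in the calculation.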